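Look first at what is drawn. You have two dienes, `C[C:3]1=[CH:7][CH:4]=[CH:6]C1` and `Cl[C:3]1=[CH:7][CH:4]=[CH:6]C1`, and one partner for both, `O=C/[CH:8]=[CH:1]/Cl`. The methyl member carries a methyl group on C3, and the chloro member carries a chlorine atom on that same carbon. In the partner, C8 bears the aldehyde group and C1 bears a chlorine atom. With labels, the methyl reaction reads `C[C:3]1=[CH:7][CH:4]=[CH:6]C1.O=C/[CH:8]=[CH:1]/Cl>>C[C@:3]12C[C@H:6]([CH:4]=[CH:7]1)[C@@H:1](Cl)[C@@H:8]2C=O`.

Where does the change sit? Directly on a reacting atom. Two new bonds form, C3-C8 and C6-C1. C7-C4 rises to a double bond, while C3-C7, C4-C6 and C8-C1 drop to single bonds. Both members take the endo path, with the aldehyde carbonyl group s-cis to the C8-C1 double bond, and the reacting atoms form a ring of six atoms.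

What would you expect from the structures alone? The forecaster reasoned that the barrier would depend on how well the diene donated into the enal. It thought the methyl group would act as a plain donor and should raise the occupied frontier orbital of the diene. The forecaster reasoned that the chlorine lone pairs would donate as well. It expected the inductive pull of chlorine to shrink that donor strength. The forecaster concluded that the methyl member should have the lower barrier, and it guessed a figure for the gap.

Barriers are counted from the separated molecules; unless something else is named they are given in electronic energy, in the gas phase, at ωB97M-V/def2-TZVP//B3LYP-D3(BJ)/def2-SVP. On the order of the two members, the blind forecast that the methyl member would have the lower barrier holds: the barrier in electronic energy above the separated molecules at ωB97M-V/def2-TZVP//B3LYP-D3(BJ)/def2-SVP in the gas phase for the methyl member, 12.0 kcal/mol, is lower than that for the chloro member, 13.3 kcal/mol. The blind forecast of 2.0 kcal/mol for the gap by which the methyl member would lie below the other, both barriers taken in electronic energy above the separated molecules at ωB97M-V/def2-TZVP//B3LYP-D3(BJ)/def2-SVP in the gas phase, came out 0.7 kcal/mol too large, which counts as a hit. The barrier in electronic energy above the separated molecules at ωB97M-V/def2-TZVP//B3LYP-D3(BJ)/def2-SVP in the gas phase of the methyl member lies 1.3 kcal/mol below that of the chloro member.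

Now stand at each transition state and take the forming bonds one at a time. Start with C3-C8, which ends on the carbon carrying the changed group, then turn to C6-C1. How far has each come? By bond order is meant the Wiberg bond order in the IAO basis, at B3LYP-D3(BJ)/def2-SVP. At the transition state of the methyl member, C3-C8 is less advanced than C6-C1, and C6-C1 is further along than C3-C8 at the transition state of the chloro member. Set side by side, the two members are about the same in the mean share of their change in bond order that the two forming bonds have made, the share of its change in bond order that C3-C8 has made, the share of its change in bond order that C6-C1 has made and the synchronicity, all at the transition state. And where on the path do these saddle points stand? The transition state is early in both members.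

Where does the step end? The reaction energy in electronic energy between the separate, relaxed molecules of the two sides at ωB97M-V/def2-TZVP//B3LYP-D3(BJ)/def2-SVP in the gas phase for the methyl member, -30.3 kcal/mol, is higher than that for the chloro member, -31.4 kcal/mol.

What of the level used for the geometries? The barrier in electronic energy above the separated molecules at B3LYP-D3(BJ)/def2-SVP in the gas phase for the chloro member, 6.4 kcal/mol, and that for the methyl member, 5.5 kcal/mol, are about the same.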